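`COc1cccc(/[CH:5]=[CH:8]/[CH2:7][B:6](Cl)Cl)c1>>COc1cccc([C@@H:5]([CH:8]=[CH2:7])[B:6](Cl)Cl)c1`

`N#CC/[CH:5]=[CH:8]/[CH2:7][B:6](Cl)Cl>>N#CC[C@H:5]([CH:8]=[CH2:7])[B:6](Cl)Cl`

One class holds both reactions shown: taken from left to right as drawn, either one is a 1,3-borotropic shift of an allylboron compound.

The 3-methoxyphenyl member and the cyanomethyl member share the same four labelled atoms, C5, C8, C7 and B6, with two chlorine atoms on B6. On the left-hand side of each reaction, B6 is attached to the methylene carbon C7, C7 is singly bonded to C8, and C8 is doubly bonded to C5. On the right-hand side, B6 is attached to C5, a stereocentre that bears one hydrogen, B6, C8 and the varied group, and C7 is a terminal methylene carbon doubly bonded to C8. The B6-C5 bond is new on the right-hand side, and the B6-C7 bond is gone. C7-C8 rises to a double bond, and C8-C5 drops to a single bond. The one group that is changed is the substituent on C5. In the 3-methoxyphenyl member it is a benzene ring joined to C5 through a ring carbon, with a methoxy group in the meta position to that junction. In the cyanomethyl member it is a methylene carbon bearing a cyano group. On both sides of each reaction this group sits directly on C5, an atom whose bonds change.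

A reaction energy is, for both members, the difference between the reactant and the product, each at its lowest located minimum, left-hand side subtracted from right-hand side; reaction energies are ranked with their signs, the more negative being the lower, and not ranked at 1.0 kcal/mol or less apart; the four numbers rest on the structures optimised at B3LYP-D3(BJ)/def2-SVP, on which the harmonic frequencies are computed at the same level; what is compared throughout is the reaction energy at B3LYP-D3(BJ)/def2-SVP in the gas phase; each free energy is that of ideal gases at 1 atm and 298.15 K.

In electronic energy the reaction energy of the 3-methoxyphenyl member is 5.8 kcal/mol and that of the cyanomethyl member 1.7 kcal/mol: the cyanomethyl member is lower in reaction energy by 4.1 kcal/mol.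

The 3-methoxyphenyl member's reaction energy in free energy amounts to 6.0 kcal/mol, the cyanomethyl member's to 2.8 kcal/mol, so that the cyanomethyl member lies 3.2 kcal/mol lower.

The difference, the cyanomethyl member's reaction energy less the 3-methoxyphenyl member's, is what a formal exchange would cost or give: the cyanomethyl member's reaction forwards together with the 3-methoxyphenyl member's backwards.

The 3-methoxyphenyl member's reaction energy shifts by +0.2 kcal/mol between electronic energy and free energy; the cyanomethyl member's shifts by +1.1 kcal/mol; the difference between the two changes by 0.9 kcal/mol, from -4.1 kcal/mol to -3.2 kcal/mol.

For this class the count runs over 128 pairs, which draw on 93 reactions: a pair's difference changes by a median of 1.3 kcal/mol, against 0.7 kcal/mol for a reaction energy alone, both as sizes; in eight pairs out of ten the change is 2.0 kcal/mol or less; 103 pairs can be ranked in electronic energy, and in free energy the ranking is unchanged in 96, reversed in none and lost, as too close, in 7; the pairs counted for the class include this pair.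

For a pair of the class that was not counted, the difference in electronic energy serves as the estimate in free energy, to within 2.0 kcal/mol eight times out of ten; the lower member stays the lower in 96 of 103 pairs that can be ranked; in this class one reaction energy alone shifts no more than a difference changes: 0.7 kcal/mol against 1.3 kcal/mol in the median; the accuracy of the harmonic treatment is not what these counts test.

The rule, applied to this pair, misses by 0.9 kcal/mol, within the 2.0 kcal/mol allowed; the ranking is the same both times: the cyanomethyl member lies lower in electronic energy and in free energy.

How often such an estimate holds was counted on some computed cases of the class; for further cases it may hold less often.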